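The question is by what path the step `N[CH2:4][N:9]=O.C[CH:1]=[O:7]>>C[CH:1]([O:7][N:9]=O)[CH2:4]N` runs and how high its barrier is.

In `N[CH2:4][N:9]=O`, C4 is a methylene carbon that bears an amino group and the nitroso nitrogen N9. In `C[CH:1]=[O:7]`, C1 is the carbonyl carbon, with a methyl group on it, and O7 is the carbonyl oxygen. C4-C1 forms, N9-O7 forms, C4-N9 breaks and C1-O7 drops to a single bond, so the nitroso group passes from C4 to O7. C4, C1, O7 and N9 make up a ring of four atoms at the transition state.

The forecaster reasoned that C4-N9 would be the weakest bond present. It expected the amino group to donate lone-pair density into C4 as that bond stretched. The forecaster argued that C4 would then attack C1 and push electron density onto O7. It reasoned that O7 would capture N9 only after that. The forecaster concluded that C4-C1 would change before N9-O7. It pictured that capture coming behind the saddle, which would give a path in two stages. The forecaster judged that the transition state would sit centrally between complex and product. It reasoned that the four-centre geometry and the sigma bond to be broken would cost energy, and that the weak C4-N9 bond and the amino group would offset some of that cost.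

For the calculation, unless something else is named, an energy here is an electronic energy at B3LYP-D3(BJ)/def2-SVP in the gas phase, and a barrier is counted from the complex of the two partners. Likewise, bond orders are Wiberg bond orders in the IAO basis and charges are IAO charges.

Where does the transition state lie? The transition state lies at 50% of the stretch of the path in which the bonds change. Around C4 and N9, 50% into the stretch of the path in which the bonds change, the electronic energy at B3LYP-D3(BJ)/def2-SVP in the gas phase stands at 49.1 kcal/mol above the complex of the two partners; C4-C1 is 2.18 Å long (bond order 0.37), N9-O7 is 1.91 Å long (0.41), C4-N9 is 2.29 Å long (0.29). The calculation gives a barrier in electronic energy above the complex of the two partners at ωB97M-V/def2-TZVP//B3LYP-D3(BJ)/def2-SVP in the gas phase that comes to 58.5 kcal/mol. The optimised path itself has a barrier in electronic energy above the complex of the two partners at B3LYP-D3(BJ)/def2-SVP in the gas phase that comes to 49.1 kcal/mol. The blind forecast of 33.0 kcal/mol for the barrier in electronic energy above the complex of the two partners at B3LYP-D3(BJ)/def2-SVP in the gas phase was 16.1 kcal/mol too low. As to the position of the saddle, the blind forecast that the transition state would be central holds: judged by how far the bond changes have come at the transition state, 48% on average (under 40% early, over 60% late), the transition state is central; the per cent of the stretch says where it lies on the way, which is another measure.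

Do C4-C1 and N9-O7 change together or one after the other? The blind forecast that C4-C1 would change before N9-O7 along the path does not hold: along the path C4-C1 and N9-O7 change together. At the transition state, C4-C1 and N9-O7 are about equally far along. On the form of the path, the blind forecast that the path would run in two stages does not hold: the path has a single stage.

Next, at C4 and N9, 99% into the stretch of the path in which the bonds change, the electronic energy at B3LYP-D3(BJ)/def2-SVP in the gas phase stands at 11.4 kcal/mol above the complex of the two partners; C4-C1 is 1.54 Å long (bond order 0.97), N9-O7 is 1.45 Å long (0.95), C4-N9 is 2.71 Å long (0.01). The point at 99% of that stretch is not the path's end: its energy stands 12.3 kcal/mol above the minimum at the product end of the path. Over the whole step the calculation finds a reaction energy in electronic energy between the minima at the two ends of the path at B3LYP-D3(BJ)/def2-SVP in the gas phase that comes to -0.9 kcal/mol.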